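`CS/[CH:6]=[CH:8]/[CH:2]=[CH2:3].COC(OC)[CH:4]=[O:1]`

The bonds to be made are C6-C4 and C3-O1, in the reaction `CS/[CH:6]=[CH:8]/[CH:2]=[CH2:3].COC(OC)[CH:4]=[O:1]>>COC(OC)[C@@H:4]1[C@H:6](SC)[CH:8]=[CH:2][CH2:3][O:1]1`. C4-O1 drops to a single bond, as do C6-C8 and C2-C3, while C8-C2 rises to a double bond. As drawn, from left to right, this step is a hetero-Diels-Alder reaction of a diene with a heterodienophile. The drawn product holds a six-membered ring of O1, C3, C2, C8, C6 and C4, with the methylthio group on C6 and the dimethoxymethyl group on C4.

The saddle point and the minima on both sides were optimised at B3LYP-D3(BJ)/def2-SVP in the gas phase, and every other level in this discussion is a single point on those geometries. At the saddle point the reacting atoms form a ring of six atoms, and the transition state is endo. How high is the barrier to this saddle point? What number does each further level give for it, and how far does each number lie from the one at the geometry's own level?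

For the energies, what follows is electronic energy at B3LYP-D3(BJ)/def2-SVP in the gas phase, with each barrier counted from the separated molecules, wherever nothing else is named. The geometry's own level gives a 16.7 kcal/mol barrier at B3LYP-D3(BJ)/def2-SVP in the gas phase, in electronic energy, above the separated molecules. The first single point yields a 28.9 kcal/mol barrier at B3LYP/6-31G(d)//B3LYP-D3(BJ)/def2-SVP in the gas phase, in electronic energy, above the separated molecules. Beside it stands a 16.6 kcal/mol barrier at B3LYP-D3(BJ)/6-31G(d)//B3LYP-D3(BJ)/def2-SVP in the gas phase, in electronic energy, above the separated molecules. The next pair of levels opens with a 21.1 kcal/mol barrier at ωB97X-D/def2-SVP//B3LYP-D3(BJ)/def2-SVP in the gas phase, in electronic energy, above the separated molecules. Its partner supplies a 24.4 kcal/mol barrier at ωB97X-D/6-311+G(d,p)//B3LYP-D3(BJ)/def2-SVP in the gas phase, in electronic energy, above the separated molecules. The last single point yields a 22.2 kcal/mol barrier at M06-2X/6-311+G(d,p)//B3LYP-D3(BJ)/def2-SVP in the gas phase, in electronic energy, above the separated molecules.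

What does the whole step release or cost on these structures? The geometry's own level gives a reaction energy of -29.0 kcal/mol at B3LYP-D3(BJ)/def2-SVP in the gas phase, in electronic energy, between the separate, relaxed molecules of the two sides. The first single point yields a reaction energy of -19.0 kcal/mol at B3LYP/6-31G(d)//B3LYP-D3(BJ)/def2-SVP in the gas phase, in electronic energy, between the separate, relaxed molecules of the two sides. Beside it stands a reaction energy of -28.4 kcal/mol at B3LYP-D3(BJ)/6-31G(d)//B3LYP-D3(BJ)/def2-SVP in the gas phase, in electronic energy, between the separate, relaxed molecules of the two sides. The next pair of levels opens with a reaction energy of -34.1 kcal/mol at ωB97X-D/def2-SVP//B3LYP-D3(BJ)/def2-SVP in the gas phase, in electronic energy, between the separate, relaxed molecules of the two sides. Its partner supplies a reaction energy of -28.1 kcal/mol at ωB97X-D/6-311+G(d,p)//B3LYP-D3(BJ)/def2-SVP in the gas phase, in electronic energy, between the separate, relaxed molecules of the two sides. The last single point yields a reaction energy of -30.5 kcal/mol at M06-2X/6-311+G(d,p)//B3LYP-D3(BJ)/def2-SVP in the gas phase, in electronic energy, between the separate, relaxed molecules of the two sides.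

Now the barriers again, each set against the geometry's own level, with the levels in the order used above. To begin, from B3LYP-D3(BJ)/def2-SVP to B3LYP/6-31G(d)//B3LYP-D3(BJ)/def2-SVP the barrier, counted from the separated molecules, rises by 12.2 kcal/mol; both barriers are in electronic energy in the gas phase. Next, from B3LYP-D3(BJ)/def2-SVP to B3LYP-D3(BJ)/6-31G(d)//B3LYP-D3(BJ)/def2-SVP the barrier, counted from the separated molecules, moves by 0.1 kcal/mol: the two values count as about the same; both barriers are in electronic energy in the gas phase. Then, from B3LYP-D3(BJ)/def2-SVP to ωB97X-D/def2-SVP//B3LYP-D3(BJ)/def2-SVP the barrier, counted from the separated molecules, rises by 4.4 kcal/mol; both barriers are in electronic energy in the gas phase. Further on, from B3LYP-D3(BJ)/def2-SVP to ωB97X-D/6-311+G(d,p)//B3LYP-D3(BJ)/def2-SVP the barrier, counted from the separated molecules, rises by 7.7 kcal/mol; both barriers are in electronic energy in the gas phase. Last, from B3LYP-D3(BJ)/def2-SVP to M06-2X/6-311+G(d,p)//B3LYP-D3(BJ)/def2-SVP the barrier, counted from the separated molecules, rises by 5.5 kcal/mol; both barriers are in electronic energy in the gas phase.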